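What comes apart in this sultine, and what stands on each side of the step?

Start with the groups at the reacting atoms in the reaction as drawn: `CC(C)(C)[C:5]1=[CH:9][CH2:7][O:6][S@:8](=O)[CH2:3]1>>CC(C)(C)[C:5]([CH:9]=[CH2:7])=[CH2:3].O=[S:8]=[O:6]`. As drawn, from left to right, this step is a retro-hetero-Diels-Alder loss of sulfur dioxide from a sultine to a diene.

A tert-butyl group sits on C5, and C5 is joined to C9 by the ring's carbon-carbon double bond. C9 bears one hydrogen. C3 and C7 are methylene carbons: C3 is bonded to C5 and to the sulfur S8, and C7 is bonded to C9 and to the oxygen O6. S8 carries a second oxygen, doubly bonded and outside the ring, and S8 is a stereocentre as drawn. The reactant's ring has six members: C5, C9, C7, O6, S8 and C3.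

The product side holds two separate molecules. C3-S8 breaks and C7-O6 breaks. No new bond joins two atoms that stand apart in the reactant. C3-C5 rises to a double bond, C9-C7 rises to a double bond, O6-S8 rises to a double bond, and C5-C9 drops to a single bond. The hydrocarbon is a diene, with the carbon chain C3, C5, C9, C7. The other molecule is sulfur dioxide, in which S8 stands between O6 and the second oxygen, and the stereocentre is gone.

The geometries come from B3LYP-D3(BJ)/def2-SVP and stay the same at both levels; a reaction energy is the difference between the separate, relaxed molecules of the two sides; the energies are electronic, in the gas phase. The reaction energy of this step is 15.0 kcal/mol at M06-2X/def2-TZVP, 12.4 kcal/mol at ωB97M-V/def2-TZVP; the shift is -2.6 kcal/mol. Among the 326 steps counted for this class, the same change of level shifts the reaction energy by -2.0 kcal/mol in the median, by -2.5 kcal/mol to -1.1 kcal/mol in eight of ten; among those counted, this step lies under that span. With a further step of this class in hand, the reaction energy at ωB97M-V/def2-TZVP is estimated as the one at M06-2X/def2-TZVP less 2.0 kcal/mol, with a margin of 0.9 kcal/mol (how far the span above reaches from its median); that margin is on the change of level alone. This step by the rule: 15.0 kcal/mol less 2.0 kcal/mol comes to 13.0 kcal/mol; the calculation at ωB97M-V/def2-TZVP has 12.4 kcal/mol, a gap of 0.6 kcal/mol, inside the margin; since the margin is the span's longer side, a step beyond the end nearer the median can still lie inside it.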